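Picture yourself in the forecaster's seat. What did it have before it? The two sides of the reaction as drawn, `C=[C:5](C(C)=[C:9]=[NH:6])[CH2:2][OH:4]>>[O:4]=[CH2:2].C=[C:5]1C(C)=[C:9]1[NH2:6]`, the list of bonds that change, and the level and medium of the calculation to come. What did it lack? Every number: no length, no bond order, no energy.

Read the drawing with me. In `C=[C:5]([CH2:2][OH:4])C(C)=[C:9]=[NH:6]` the carbon C5 carries a hydroxymethyl group, made of C2, O4 and H4. Two bonds away from C5 stands C9, the middle carbon of the cumulated carbon-carbon-nitrogen unit that ends in N6. On the product side you find `[CH2:2]=[O:4]` and `C=[C:5]1C(C)=[C:9]1[NH2:6]`. Four bonds change as drawn: C5-C9 forms and N6-H4 forms, while C2-C5 breaks and O4-H4 breaks. Count the atoms that take part: H4, O4, C2, C5, C9, N6. They form a ring of six atoms at the transition state. The new bond C5-C9 closes a ring of three carbons.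

How did the forecaster get from there to its guesses? The forecaster reasoned that the cost lies in the product. It reasoned that a ring of three unsaturated carbons forces tight angles on its members. That price, it thought, would have to be paid largely at the transition state, since it assumed that the new carbon-carbon bond must be made in good part to commit the ring. The forecaster mistakenly judged that the new carbonyl bond and the new bond from nitrogen to hydrogen would repay only part of the carbon-carbon bond given up (together they in fact outweigh that one bond, though O4-H4 and the C9-N6 π bond are lost as well). It therefore expected an energy-consuming reaction, which it thought would push the transition state toward the product side. From that the forecaster inferred that the hydrogen should already sit close to nitrogen, and that the forming carbon-carbon bond should still be stretched. The barrier, it concluded, should be high.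

Now to the calculation. Where do the four bonds stand at the saddle point? The calculation gives C5-C9 at 1.88 Å and N6-H4 at 1.14 Å and C2-C5 at 2.21 Å and O4-H4 at 1.37 Å at the transition state. For scale at the far end, it gives C5-C9 at 1.43 Å at the product end of the path and N6-H4 at 1.02 Å. One convention is needed here: by bond order is meant the Wiberg bond order in the IAO basis, by charge the IAO charge, at B3LYP-D3(BJ)/def2-SVP. On that scale, on average the four forming and breaking bonds stand at 61% of their change in bond order at the transition state. Bond by bond, C5-C9 has made 40% of its change in bond order, and N6-H4 has made 70% of its change in bond order. As for the course of the reaction, the path runs in one stage. The motion across the top belongs to a single imaginary frequency of 739i cm-1, and of the stretching of the four forming and breaking bonds in the imaginary mode, O4-H4 makes up 61%.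

How high is the climb? A word on the energies: what follows is electronic energy at M06-2X/def2-TZVP on geometries from B3LYP-D3(BJ)/def2-SVP in the gas phase wherever nothing else is named, with each barrier counted from the minimum at the reactant end of the path. The calculation gives a barrier of 79.3 kcal/mol in electronic energy above the minimum at the reactant end of the path at M06-2X/def2-TZVP//B3LYP-D3(BJ)/def2-SVP in the gas phase. Across the whole step it gives a reaction energy of 30.7 kcal/mol in electronic energy between the minima at the two ends of the path at M06-2X/def2-TZVP//B3LYP-D3(BJ)/def2-SVP in the gas phase.

You can now go through the items one at a time. On the position of the transition state: the blind forecast that the transition state would be late holds: this is a late transition state. On the new carbon-carbon bond: the blind forecast of 1.85 Å for C5-C9 at the transition state came out 0.03 Å too short, which counts as a hit. On the bond from nitrogen to hydrogen: the forecast of 1.22 Å for N6-H4 came out 0.08 Å too long, which counts as a hit. On the barrier: the blind forecast of 52.0 kcal/mol for the barrier in electronic energy above the minimum at the reactant end of the path at M06-2X/def2-TZVP//B3LYP-D3(BJ)/def2-SVP in the gas phase came out 27.3 kcal/mol too low.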